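`COC(OC)[C:6]1=[C:1](C(F)(F)F)[O:9][C:7](=[O:10])[C:2]1=[O:8]`

Groups first. C1 carries the trifluoromethyl group, and C6 next to it carries the dimethoxymethyl group. C1 and C6 share the one carbon-carbon double bond of the ring. C1 is also bonded to the ring oxygen O9. C6 is also bonded to C2, a carbonyl carbon with O8 on it. C2 is bonded to C7, a second carbonyl carbon, which holds O10 and closes the ring back to O9. The ring has five atoms: C1, O9, C7, C2 and C6. C7 carries no substituent beyond O10 and its two ring neighbours.

The reaction as drawn: `COC(OC)[C:6]1=[C:1](C(F)(F)F)[O:9][C:7](=[O:10])[C:2]1=[O:8]>>COC(OC)[C:6]([C:1](C(F)(F)F)=[O:9])=[C:2]=[O:8].[C-:7]#[O+:10]`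

Reading across the arrow, one molecule goes in and two come out. C7 departs with O10 as carbon monoxide, `[C-:7]#[O+:10]`. For that, C7 has to give up both of its ring bonds: O9-C7 breaks and C7-C2 breaks. Those are the two bonds that break, and no bond forms between atoms that were apart. What stays behind is an open chain, `COC(OC)[C:6](=[C:2]=[O:8])[C:1](=[O:9])C(F)(F)F`. O9 now sits on C1 alone, and O9-C1 rises to a double bond. C1 is therefore a carbonyl carbon in the product, still bearing the trifluoromethyl group. C6-C1 drops to a single bond. C2-C6 rises to a double bond, and C2, still carrying O8, is the middle carbon of a ketene. C6 keeps the dimethoxymethyl group, whose own bonds stay as drawn. How high is the saddle point for all this?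

Energies are electronic, at B3LYP-D3(BJ)/def2-SVP; the barrier is counted from the minimum at the reactant end of the path; each number in a solvent rests on single points at the gas-phase geometries and is set against the gas phase; 0.5 kcal/mol or less counts as about the same. For this ring opening the calculation finds a barrier of 25.6 kcal/mol in the gas phase. Acetonitrile raises the barrier by 2.0 kcal/mol in the conductor-like model and raises it by 3.1 kcal/mol in SMD. Toluene raises the barrier by 1.1 kcal/mol in the conductor-like model and raises it by 1.8 kcal/mol in SMD. Acetonitrile leaves the barrier 0.9 kcal/mol above where toluene leaves it, both in the conductor-like model. By charge is meant the IAO charge. The labelled atoms are C1, C2, C6, C7 and O9 of the ring as drawn, plus the carbonyl oxygens O8 and O10; at them O9-C7 and C7-C2 break, O9-C1 and C2-C6 rise to double bonds, C6-C1 drops to a single bond, and C7-O10 is a triple bond in carbon monoxide. Signs aside, the labelled atoms bear about as much charge at the transition state as at the reactant end of the path. Take 100 steps computed alike whose labelled atoms bear about as much charge, signs aside, at the transition state: acetonitrile in the conductor-like model lowers the barrier in 51 of them, leaves it about the same in 33 and raises it in 16; this step is among the 16 with the higher barrier; in SMD acetonitrile raises this step's barrier.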